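I look at the drawing and nothing else. The step as drawn: `[CH:8](CN(c1[c:9]c(-c2ccccc2)cc[n+]1[O-])C(C)=O)=[CH2:6]>>c1cc(ccc1)-c1[c:9]2c(N(C[CH:8][CH2:6]2)C(C)=O)[n+]([O-])cc1`. C9 carries the unpaired electron, on the pyridine ring. One ring neighbour of C9 bears the phenyl group. The other ring neighbour bears the amide nitrogen, and that nitrogen holds an acetyl group and the allyl chain. That same ring carbon is bonded to the ring nitrogen, which has a formal positive charge, with a formal negative charge on its oxygen. In the allyl chain, C8 is the inner alkene carbon, bonded to the methylene on nitrogen. C6 is the terminal methylene.

In kind, the step is a six-membered ring closure by an aryl radical onto an allyl group.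

Now I list the bond changes. C6-C9 forms. C6-C8 drops to a single bond. In the product the unpaired electron is drawn on C8.

Two questions come next. How close are C6 and C9 at the transition state? Does C6-C8 stretch there? For the new bond I set two pictures side by side: a C6-C9 distance of 2.39 Å at the saddle and a C6-C9 distance of 1.51 Å in the path's last minimum. The alkene bond gets three pictures: a C6-C8 distance of 1.32 Å in the path's first minimum, a C6-C8 distance of 1.34 Å at the saddle point and a C6-C8 distance of 1.49 Å in the path's last minimum.

Now I turn to the energies, and I fix the terms: the measure is gas-phase electronic energy, from the path's first minimum. OrbMol v2 (a neural network potential) yielded the energies and coordinates. How high is the climb to close this ring? I find a barrier of 2.6 kcal/mol. Where does the step stop? I land on a reaction energy of -39.3 kcal/mol between the minima at either end. A single starting conformer underlies the barrier. The potential mimics ωB97M-V in def2-TZVPD.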